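`CC(=O)c1ccc([C@@H:7]2[CH:1]=[CH:6][CH2:5][O:3][S@@:4]2=O)cc1`

A: The bonds C7-S4 and C5-O3 have to be broken in `CC(=O)c1ccc([C@@H:7]2[CH:1]=[CH:6][CH2:5][O:3][S@@:4]2=O)cc1>>CC(=O)c1ccc(/[CH:7]=[CH:1]\[CH:6]=[CH2:5])cc1.O=[S:4]=[O:3]`, but what else changes, and what is each molecule on the two sides?

B: As drawn, from left to right, this step is a retro-hetero-Diels-Alder loss of sulfur dioxide from a sultine to a diene.

Start on the left. The sultine is a six-membered ring, read round as S4, C7, C1, C6, C5 and O3. S4 carries a further oxygen by a double bond, outside the ring, and is bonded to O3 and C7 by single bonds. C7 is a ring carbon with one hydrogen and a phenyl ring, and that phenyl ring has an acetyl group para to C7. C1 and C6 each carry one hydrogen and are joined by the ring's one carbon-carbon double bond. C5 is a methylene carbon between C6 and O3. C7 and S4 are both stereocentres as drawn.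

Now the right. Two separate molecules stand there. One is the open-chain diene, with C7, C1, C6 and C5 in a row, the acetyl-bearing phenyl ring on C7 and a methylene end at C5. The C7-C1 double bond is drawn cis: the phenyl ring and C6 stand on the same side of it. The other molecule is sulfur dioxide, made of S4, O3 and the oxygen from outside the ring.

Both C7-S4 and C5-O3 break, and no new bond forms between atoms that were apart. C7-C1 rises to a double bond, C6-C5 rises to a double bond and O3-S4 rises to a double bond, while C1-C6 drops to a single bond.

By reaction energy is meant the difference between the separate, relaxed molecules of the two sides; one set of geometries, optimised at B3LYP-D3(BJ)/def2-SVP, serves both levels; electronic energies in the gas phase are used throughout. At B3LYP-D3(BJ)/def2-SVP this step's reaction energy is 14.4 kcal/mol; at B3LYP-D3(BJ)/def2-TZVP it is 3.0 kcal/mol: the reaction energy shifts by -11.4 kcal/mol. Among the 326 steps counted for this class, the shift has its median at -10.8 kcal/mol; -11.6 kcal/mol to -10.1 kcal/mol holds eight of ten; this step, one of those counted, lies inside that span. For a further step in this class, its reaction energy at B3LYP-D3(BJ)/def2-SVP less 10.8 kcal/mol stands for the one at B3LYP-D3(BJ)/def2-TZVP, usually to within 0.8 kcal/mol (how far that span reaches from its median); such a margin covers the move from one level to the other and says nothing of the error left at the second. Worked on this step, 14.4 kcal/mol less 10.8 kcal/mol makes 3.6 kcal/mol; the value computed at B3LYP-D3(BJ)/def2-TZVP is 3.0 kcal/mol; the two values lie 0.6 kcal/mol apart, inside the margin.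

How often such an estimate holds was counted on some computed cases of the class; for further cases it may hold less often.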